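`FC(F)(F)[C:7]([O:8][CH2:4][C:9]#[CH:2])=[CH2:1]`

C7 carries the trifluoromethyl group, O8 and a double bond to the methylene end C1. O8 leads on to the methylene carbon C4. C4 sits next to C9, the inner carbon of a triple bond. The far end of that triple bond is C2, which bears one hydrogen. That is the reactant, `[CH:2]#[C:9][CH2:4][O:8][C:7](=[CH2:1])C(F)(F)F`. The product is `C=C=CCC(=O)C(F)(F)F`, a ketone with an allene at the end of its chain.

Now I do the bookkeeping. C1-C2 forms. O8-C4 breaks. C7-O8 rises to a double bond, and it becomes the carbonyl. C4-C9 rises to a double bond as well. C1-C7 drops to a single bond. C9-C2 drops from a triple bond to the double bond of the allene. The reacting atoms C1, C7, O8, C4, C9 and C2 form a ring of six atoms at the transition state. Every link of that ring changes. I am settled on that.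

What should happen? I start with the forecaster, who had only these structures. The forecaster reasoned that no intermediate would be involved. It expected the electrons to shift around the ring in a single event. The path should run as one smooth stage. The forecaster reasoned that the trifluoromethyl group would make C1 a poorer nucleophile. It also thought that an alkyne would take up the new bond less willingly than an alkene. The forecaster judged that both effects would push the barrier up.

The two bonds at the heart of the step were given their own guess. The forecaster expected cleavage of O8-C4 to run ahead of formation of C1-C2. It reasoned that the oxygen lone pair and the electron-poor vinyl carbon would favour partial charge separation. The forecaster argued that an exothermic step needing substantial reorganization would have its transition state near the midpoint of the path.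

Now I walk the path. What follows is electronic energy at B3LYP-D3(BJ)/def2-SVP in the gas phase wherever nothing else is named, with each barrier counted from the minimum at the reactant end of the path. The charges are IAO charges and the bond orders are of Wiberg's kind, in the IAO basis.

My first stop is on the climb, and I watch the new bond and the old one. 25% into the stretch of the path in which the bonds change, the electronic energy at B3LYP-D3(BJ)/def2-SVP in the gas phase stands at 19.2 kcal/mol above the minimum at the reactant end of the path; C1-C2 is 2.33 Å long (bond order 0.17), O8-C4 is 1.63 Å long (0.72).

Where does the top lie? The transition state comes at 40% of the stretch of the path in which the bonds change. How high is it? The calculation gives a barrier in electronic energy above the minimum at the reactant end of the path at B3LYP-D3(BJ)/def2-SVP in the gas phase that comes to 22.5 kcal/mol. Beside it stands a barrier in electronic energy above the minimum at the reactant end of the path at ωB97M-V/def2-TZVP//B3LYP-D3(BJ)/def2-SVP in the gas phase that comes to 26.7 kcal/mol.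

On the height, the blind forecast of 29.0 kcal/mol for the barrier in electronic energy above the minimum at the reactant end of the path at B3LYP-D3(BJ)/def2-SVP in the gas phase lies 6.5 kcal/mol over the calculated value. The blind forecast that the transition state would be central does not hold: judged by how far the bond changes have come, the transition state is early.

Past the top, I look at the same two bonds again. 50% into the stretch of the path in which the bonds change, the electronic energy at B3LYP-D3(BJ)/def2-SVP in the gas phase stands at 20.7 kcal/mol above the minimum at the reactant end of the path; C1-C2 is 2.08 Å long (bond order 0.48), O8-C4 is 1.91 Å long (0.37).

Next I take each of the two bonds on its own and ask for its midpoint. C1-C2 reaches half of its change at 51% of the stretch of the path in which the bonds change. O8-C4 reaches half of its change at 44% of that stretch.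

What about their sequence? The blind forecast that O8-C4 would change before C1-C2 along the path has the numbers leaning in its favor: they put O8-C4 ahead, though not by enough on every measure for a firm call.

One question remains, the form of the whole path. The forecast that the path would run in one stage holds: along the path the bonds change in one stage.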